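What can be read off the drawing before any energy is asked for? The azide `[N-:5]=[N+:2]=[N:7]c1ccc(C(F)(F)F)cc1` carries its three nitrogens on a benzene ring, with N7 bonded to the ring carbon, N2 in the middle and N5 at the open end; a trifluoromethyl group stands opposite the azide on that ring. The alkyne `[CH:8]#[C:9]C(C)=O` has an acetyl group on C9, while C8 bears only a hydrogen. In the product `CC(=O)[c:9]1[cH:8][n:7](-c2ccc(C(F)(F)F)cc2)[n:2][n:5]1` N7-C8 forms and N5-C9 forms. The reacting atoms make a ring of five atoms at the transition state.

How high should the climb be? The forecaster reasoned that the ketone would pull electron density out of the alkyne and so ease donation from the azide. It reasoned that the trifluoromethyl group would weaken that donation, and it expected the two effects to cancel roughly. For the reaction energy, the forecaster argued that trading a triple bond and an azide for a strongly bonded triazole ring should release much energy, and that conjugation of the ketone with the new ring would add somewhat to it.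

Which convention has to be fixed before a number means anything? For what follows, the level is ωB97M-V/def2-TZVP//B3LYP-D3(BJ)/def2-SVP in the gas phase and the energies are given in electronic energy, unless something else is named; a barrier is counted from the separated molecules. With that settled, the saddle point stands at a barrier of 17.4 kcal/mol in electronic energy above the separated molecules at ωB97M-V/def2-TZVP//B3LYP-D3(BJ)/def2-SVP in the gas phase. On the height of the climb, the blind forecast of 18.0 kcal/mol for the barrier in electronic energy above the separated molecules at ωB97M-V/def2-TZVP//B3LYP-D3(BJ)/def2-SVP in the gas phase was 0.6 kcal/mol too high, which counts as a hit. The other side of the step comes out as a -77.0 kcal/mol reaction energy in electronic energy between the separate, relaxed molecules of the two sides at ωB97M-V/def2-TZVP//B3LYP-D3(BJ)/def2-SVP in the gas phase. The blind forecast of -59.0 kcal/mol for the reaction energy in electronic energy between the separate, relaxed molecules of the two sides at ωB97M-V/def2-TZVP//B3LYP-D3(BJ)/def2-SVP in the gas phase was 18.0 kcal/mol too high.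

How firmly does the quoted barrier depend on the method applied to the same geometries? In the calculation, keeping the structures of the saddle point and of the minima on both sides as B3LYP-D3(BJ)/def2-SVP gave them, the barrier in electronic energy above the separated molecules in the gas phase is 11.9 kcal/mol at B3LYP-D3(BJ)/def2-SVP, 15.1 kcal/mol at B3LYP-D3(BJ)/def2-TZVP, 20.0 kcal/mol at M06-2X/def2-TZVP, 16.0 kcal/mol at ωB97X-D/def2-SVP and 17.4 kcal/mol at ωB97M-V/def2-TZVP. What does a change of basis alone do? Here, set against B3LYP-D3(BJ)/def2-SVP, B3LYP-D3(BJ)/def2-TZVP//B3LYP-D3(BJ)/def2-SVP raises the barrier, counted from the separated molecules, by 3.2 kcal/mol, both in electronic energy in the gas phase. With another functional, set against B3LYP-D3(BJ)/def2-SVP, ωB97X-D/def2-SVP//B3LYP-D3(BJ)/def2-SVP raises the barrier, counted from the separated molecules, by 4.0 kcal/mol, both in electronic energy in the gas phase. Finally, set against B3LYP-D3(BJ)/def2-SVP, M06-2X/def2-TZVP//B3LYP-D3(BJ)/def2-SVP raises the barrier, counted from the separated molecules, by 8.0 kcal/mol, both in electronic energy in the gas phase.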